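`FC(F)(F)[C:8]([CH:9]=[CH2:2])=[CH2:5].Fc1c(F)c(F)c(C[CH:4]=[O:7])c(F)c1F>>Fc1c(F)c(F)c(C[C@@H:4]2[CH2:2][CH:9]=[C:8](C(F)(F)F)[CH2:5][O:7]2)c(F)c1F`

`FC(F)(F)[C:8]([CH:9]=[CH2:2])=[CH2:5].FC[CH:4]=[O:7]>>FC[C@@H:4]1[CH2:2][CH:9]=[C:8](C(F)(F)F)[CH2:5][O:7]1`

The two reactions shown share their class: either one, taken from left to right as drawn, is a hetero-Diels-Alder reaction of a diene with a heterodienophile.

The pentafluorophenyl member carries a pentafluorophenyl ring where the fluoro member carries a fluorine atom, and this is the one group that is changed. On the left-hand side of each reaction stand two molecules. One is a diene with a trifluoromethyl group on C8, its two carbon-carbon double bonds being C8-C5 and C2-C9. The other is an aldehyde, with C4 as the carbonyl carbon and O7 as the carbonyl oxygen. On the right-hand side of each reaction stands one molecule, with a six-membered ring made up of O7, C4, C2, C9, C8 and C5. This ring has two new bonds, C2-C4 and C5-O7. No bond is lost outright, and no atom leaves. C4-O7 drops to a single bond, C8-C5 drops to a single bond and C2-C9 drops to a single bond, while C9-C8 rises to a double bond. On the left-hand side, the changed group stands on the methylene carbon attached to C4. That methylene carbon is next to an atom whose bonds change, and the group lies one atom further off. On the right-hand side, the methylene carbon is attached to C4 as a substituent on the ring, and the changed group stands on it in the same position.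

A reaction energy is, for both members, the difference between the separate, relaxed molecules of the two sides, left-hand side subtracted from right-hand side; reactants and products keep the structures optimised at B3LYP-D3(BJ)/def2-SVP, at whichever level their energy is computed; lower means more negative or less positive, and a lower member is named only where the two differ by more than 1.0 kcal/mol; gas phase and electronic energy are common to the four reaction energies.

Taken at B3LYP-D3(BJ)/def2-SVP, the reaction energy is -31.0 kcal/mol in the pentafluorophenyl member's case and -32.8 kcal/mol in the fluoro member's; the difference comes to 1.8 kcal/mol, and the lower value belongs to the fluoro member.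

The reaction energies at ωB97M-V/def2-TZVP are -31.3 kcal/mol (the pentafluorophenyl member) and -32.2 kcal/mol (the fluoro member); with a difference of 0.9 kcal/mol no lower member is named.

The fluoro member's reaction energy less the pentafluorophenyl member's equals the energy of an exchange on paper, in which the fluoro member's reaction runs forwards and the pentafluorophenyl member's backwards.

Between B3LYP-D3(BJ)/def2-SVP and ωB97M-V/def2-TZVP the shifts in reaction energy are -0.3 kcal/mol for the pentafluorophenyl member, +0.6 kcal/mol for the fluoro member; the difference reads -1.8 kcal/mol at B3LYP-D3(BJ)/def2-SVP and -0.9 kcal/mol at ωB97M-V/def2-TZVP and so changes by 0.9 kcal/mol.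

From 1,358 reactions of this class 1,499 pairs were formed and counted: one reaction energy shifts by 1.3 kcal/mol and a pair's difference by 0.5 kcal/mol (median sizes); in eight pairs out of ten the difference changes by 1.3 kcal/mol at most; of 1,075 pairs with a lower member at B3LYP-D3(BJ)/def2-SVP, that member is still the lower at ωB97M-V/def2-TZVP in 960, the other one in 2, and the call is too close in 113; the pairs counted for the class include this pair.

If a pair is a new one of this class, take the difference as it stands at B3LYP-D3(BJ)/def2-SVP and use that value at ωB97M-V/def2-TZVP: eight pairs out of ten stay within 1.3 kcal/mol; of the 1,075 ranked pairs the ranking survives in 960; for a single reaction energy the median shift is 1.3 kcal/mol: at least twice a difference's 0.5 kcal/mol; what is measured is the change of level, not the error of either level.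

For this pair the rule is off by 0.9 kcal/mol, a miss within the 1.3 kcal/mol that covers eight pairs in ten; at B3LYP-D3(BJ)/def2-SVP the lower reaction energy belongs to the fluoro member; at ωB97M-V/def2-TZVP the call is too close.

How often such an estimate holds was counted on some computed cases of the class; for further cases it may hold less often.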